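The molecule `CO[B:7](OC)[C@@H:6]1[CH:2]=[CH:4][CH:5]=[C:9]1OC` is a five-membered carbon ring with a dimethoxyboryl group and a methoxy group as its substituents. The saturated ring carbon C6 bears a hydrogen and the boron B7. Its neighbours in the ring are C9 and C2. C9 carries the methoxy group and is joined by a double bond to C5, whereas C2 carries a hydrogen and is joined by a double bond to C4. Either neighbour can receive the boron, and this is the fork.

One path is the shift onto the substituted carbon, `CO[B:7](OC)[C@@H:6]1[CH:2]=[CH:4][CH:5]=[C:9]1OC>>CO[B:7](OC)[C@:9]1(OC)[CH:6]=[CH:2][CH:4]=[CH:5]1`. B7-C6 breaks and B7-C9 forms. C6-C2 rises to a double bond, C5-C4 rises to a double bond, C9-C5 drops to a single bond and C4-C2 drops to a single bond. C9 ends with four single bonds, carrying both the boryl group and the methoxy group.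

The other path is the shift away from the group, `CO[B:7](OC)[C@H:6]1[CH:2]=[CH:4][CH:5]=[C:9]1OC>>CO[B:7](OC)[C@@H:2]1[CH:6]=[C:9](OC)[CH:5]=[CH:4]1`. Its reactant is drawn as the mirror image of the one above, but either enantiomer can take either path. B7-C6 breaks here too, and B7-C2 forms. C6-C9 rises to a double bond, C4-C5 rises to a double bond, C2-C4 drops to a single bond and C5-C9 drops to a single bond. C2 becomes the saturated ring carbon, with a hydrogen and the boryl group, and the methoxy group stays on the double-bonded carbon C9.

The forecaster reasoned that the methoxy oxygen would push electron density through the double bond toward C5 and leave C9 partly positive. It reasoned that the boron, with its empty orbital, would then be bonding to the ring carbon least able to supply electrons. That path should also build a carbon bearing both groups and should lose the conjugation of the oxygen with the ring. C2 should offer an unsubstituted, electron-rich diene end, and the product of that path should keep the methoxy group on a double bond. The forecaster thought that the oxygen lone pair would be unable to reach the boron well enough to make up for these penalties. The forecaster expected that the shift away from the group would have the lower barrier, and it guessed how wide the gap would be.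

What follows is electronic energy at ωB97M-V/def2-TZVP on geometries from B3LYP-D3(BJ)/def2-SVP in the gas phase, with each barrier counted from the reactant at its lowest located minimum, wherever nothing else is named. On the direction of the gap, the blind forecast that the shift away from the group path would have the lower barrier holds: the barrier in electronic energy above the reactant at its lowest located minimum at ωB97M-V/def2-TZVP//B3LYP-D3(BJ)/def2-SVP in the gas phase on the shift onto the substituted carbon path, 25.3 kcal/mol, is higher than that on the shift away from the group path, 15.6 kcal/mol. The blind forecast of 3.0 kcal/mol for the gap by which the shift away from the group path would lie below the other, both barriers taken in electronic energy above the reactant at its lowest located minimum at ωB97M-V/def2-TZVP//B3LYP-D3(BJ)/def2-SVP in the gas phase, came out 6.7 kcal/mol too small.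

The shift away from the group path is favoured over the shift onto the substituted carbon path, of the paths computed, and the barrier in electronic energy above the reactant at its lowest located minimum at ωB97M-V/def2-TZVP//B3LYP-D3(BJ)/def2-SVP in the gas phase of the shift away from the group path lies 9.7 kcal/mol below that of the shift onto the substituted carbon path. With the method behind the geometries, the barrier in electronic energy above the reactant at its lowest located minimum at B3LYP-D3(BJ)/def2-SVP in the gas phase on the shift onto the substituted carbon path, 25.1 kcal/mol, is higher than that on the shift away from the group path, 14.6 kcal/mol. At the ends of the two paths, the reaction energy in electronic energy between the reactant and the product, each at its lowest located minimum at ωB97M-V/def2-TZVP//B3LYP-D3(BJ)/def2-SVP in the gas phase on the shift away from the group path, 0.9 kcal/mol, is lower than that on the shift onto the substituted carbon path, 13.3 kcal/mol.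

Attention now turns to the transition states, where each path has one boron-carbon bond on its way out and another on its way in. Bond orders are Wiberg bond orders in the IAO basis, at B3LYP-D3(BJ)/def2-SVP. The transition state is central in both paths. At the receiving carbon C9, B7-C9 has covered 58% of the way to its product bond order at the transition state of the shift onto the substituted carbon path, while at the leaving carbon C6, B7-C6 has covered 56% of the way to its product bond order. B7-C9 and B7-C6 are about equally far along at the transition state of the shift onto the substituted carbon path. B7-C2 has covered 56% of the way to its product bond order at the transition state of the shift away from the group path, while B7-C6 has covered 41% of the way to its product bond order. Side by side, the mean share of their change in bond order that the two forming and breaking bonds have made at the transition state of the shift away from the group path, 49%, is smaller than that at the transition state of the shift onto the substituted carbon path, 57%. Each saddle point also has its synchronicity, and the synchronicity at the transition state of the shift away from the group path, 0.85, is smaller than that at the transition state of the shift onto the substituted carbon path, 0.98.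

How does the barrier go along with the progress of the breaking bond B7-C6 at the transition state?

In this pair the lower barrier in electronic energy above the reactant at its lowest located minimum at ωB97M-V/def2-TZVP//B3LYP-D3(BJ)/def2-SVP in the gas phase goes with the smaller share of its change in bond order that B7-C6 has made at the transition state.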